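Consider the fragmentation `C=[C:9](/[N:8]=[CH:4]\N)[C:1](=C)[OH:2]>>C=[C:1]=[O:2].C=[C:9]=[N:8][CH2:4]N`. How high is the barrier above the reactant, and which of C4-H2 and C1-C9 is further along at the transition state? The saddle point and the energies are the RGD1 data set's: electronic energies at B3LYP-D3/TZVP in the gas phase, each side as the set optimised it, each molecule on its own. The set assigned the saddle point to this reaction with a trained classifier and reports no path followed from it at a DFT level. Bond orders (Wiberg, IAO basis) and IAO charges are ours, at B3LYP-D3(BJ)/def2-SVP on the set's geometries.

Which bonds change? In the reactant H2 sits on O2, O2 on C1, and C1 is bonded to C9, which carries N8; N8 is doubly bonded to C4. In the products the former H2 sits on C4, and C1 and C9 belong to different molecules. So C4-H2 forms, while O2-H2 and C1-C9 break. C1-O2 rises to a double bond, C9-N8 rises to a double bond, and C4-N8 drops to a single bond.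

What shape does the transition state take? The atoms H2, O2, C1, C9, N8 and C4 close a ring of six at the saddle point.

Where does H2 stand between its two partners, and how stretched is the carbon-carbon bond? The optimised saddle point has lengths of 1.19 Å for C4-H2 and 1.56 Å for O2-H2 and 1.69 Å for C1-C9 at the transition state.

How far has each bond changed? In terms of bond order, C4-H2 has made 69% of its change in bond order, and O2-H2 has made 74% of its change in bond order. For the carbon-carbon bond, C1-C9 has made 33% of its change in bond order. On the comparison that the problem asks for: at the transition state, C4-H2 is further along than C1-C9.

How high is the saddle point? The calculation finds a barrier of 73.3 kcal/mol above the reactant.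

Where do the two products lie? The step has a 32.2 kcal/mol reaction energy. For the back reaction there is a reverse barrier of 41.2 kcal/mol above the separate products.

The answer: a barrier of 73.3 kcal/mol above the reactant at B3LYP-D3/TZVP; C4-H2 further along than C1-C9 at the transition state.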